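I start with the drawing, `CN(C)[C:2](=[CH2:5])[O:6][CH2:3]/[CH:4]=[CH:8]/F`. C2 carries a dimethylamino group, the methylene C5 through a double bond, and O6. O6 is tied to the methylene C3. C3 is joined to C4, and C4 is doubly bonded to C8. C8 bears the fluorine. I count the chain: C5, C2, O6, C3, C4, C8. Six atoms, with a double bond at each end and the oxygen between them.

Now the product, `CN(C)[C:2]([CH2:5][C@@H:8](F)[CH:4]=[CH2:3])=[O:6]`. C5-C8 forms. O6-C3 breaks. C2-O6 rises to a double bond, and I get the carbonyl of a dimethylamide group. C3-C4 rises to a double bond, which gives a vinyl end. C5-C2 drops to a single bond. C4-C8 drops to a single bond. C8 now holds four different neighbours, fluorine among them, and is a stereocentre. At the saddle point the reacting atoms form a ring of six atoms, and its shape is boat.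

That is the step. How high is its barrier? And which number do I mean when I say that word? I fix a convention before I quote anything: barriers are counted from the reactant at its lowest located minimum; unless something else is named they are given in electronic energy, in the gas phase, at ωB97M-V/def2-TZVP//B3LYP-D3(BJ)/def2-SVP.

On that convention the saddle point stands for a barrier of 26.7 kcal/mol in electronic energy above the reactant at its lowest located minimum at ωB97M-V/def2-TZVP//B3LYP-D3(BJ)/def2-SVP in the gas phase.

Next question: from where do I count? There is one molecule here, yet it has two starting points to offer. One is the zero used above. The other is the minimum that the path itself runs back into. From that one I find a barrier of 24.6 kcal/mol in electronic energy above the minimum at the reactant end of the path at ωB97M-V/def2-TZVP//B3LYP-D3(BJ)/def2-SVP in the gas phase.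

Same saddle point, same geometries. What do other levels say? Side by side, the barrier in electronic energy above the reactant at its lowest located minimum in the gas phase, always with the saddle point and the minima on both sides as optimised at B3LYP-D3(BJ)/def2-SVP, comes to 20.9 kcal/mol at B3LYP-D3(BJ)/def2-SVP, 19.4 kcal/mol at B3LYP-D3(BJ)/6-31G(d), 20.4 kcal/mol at B3LYP-D3(BJ)/def2-TZVP, 26.8 kcal/mol at ωB97X-D/def2-TZVP and 26.7 kcal/mol at ωB97M-V/def2-TZVP.

I take the shifts one at a time, each against the geometry's own level. Set against B3LYP-D3(BJ)/def2-SVP, B3LYP-D3(BJ)/6-31G(d)//B3LYP-D3(BJ)/def2-SVP lowers the barrier, counted from the reactant at its lowest located minimum, by 1.5 kcal/mol, both in electronic energy in the gas phase. Set against B3LYP-D3(BJ)/def2-SVP, B3LYP-D3(BJ)/def2-TZVP//B3LYP-D3(BJ)/def2-SVP moves the barrier, counted from the reactant at its lowest located minimum, by 0.5 kcal/mol, which counts as about the same, both in electronic energy in the gas phase. Set against B3LYP-D3(BJ)/def2-SVP, ωB97X-D/def2-TZVP//B3LYP-D3(BJ)/def2-SVP raises the barrier, counted from the reactant at its lowest located minimum, by 5.9 kcal/mol, both in electronic energy in the gas phase.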